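The step starts at the reactant end of the path, with every bond still as on the left-hand side of `C[SiH:7](C)[CH2:8][C:1](c1cccc([N+](=O)[O-])c1)=[O:3]>>C[SiH:7](C)[O:3][C:1](c1cccc([N+](=O)[O-])c1)=[CH2:8]`. As drawn, from left to right, this step is a 1,3-shift of a silyl group from carbon to oxygen.

At this end the molecule is a ketone. C1 is the carbonyl carbon, double-bonded to O3. Besides O3, C1 holds two carbon neighbours: the methylene carbon C8 and a benzene ring. That ring carries a nitro group meta to C1, with one ring carbon between the carbon attached to C1 and the carbon bearing the nitro group. The nitro group is drawn with a formal plus on nitrogen and a formal minus on one oxygen, and the molecule as a whole is neutral. C8 carries two hydrogens and links C1 to Si7. Si7 is the silicon of the silyl group, and besides C8 it holds two methyl groups and one hydrogen. O3 is bonded to C1 alone and has no silicon on it yet.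

Four atoms take part in the bond changes: Si7, C8, C1 and O3. Si7 is bonded to C8 on the left of the arrow and to O3 on the right, so the silyl group moves from one end of the three-atom chain C8, C1, O3 to the other. Si7-O3 forms. Si7-C8 breaks. C8-C1 rises to a double bond. C1-O3 drops to a single bond. One bond is made, one is lost, and two change order between the same pairs of atoms.

The molecule at the product end is `[CH2:8]=[C:1]([O:3][SiH:7](C)C)c1cccc([N+](=O)[O-])c1`, a silyl enol ether. C1 now carries O3, the benzene ring and C8, which has become a terminal methylene with its two hydrogens. O3 links C1 to Si7. Si7 still holds its two methyl groups and its hydrogen, and the ring still holds its nitro group in the same place, as drawn on both sides.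

A bond's progress is the share made of its change in Wiberg bond order from end to end of the path; the energies, electronic, in the gas phase, at B3LYP-D3(BJ)/def2-SVP, count from the minimum at the reactant end of the path. The barrier comes to 34.1 kcal/mol, the reaction energy to -6.5 kcal/mol. The saddle point in numbers: Si7-O3 1.98 Å (bond order 0.41) and Si7-C8 2.29 Å (bond order 0.37). The 56 steps of its class, computed alike, have a median of 54% for how far the two forming and breaking bonds have come at the saddle point, and eight of ten lie between 52% and 55%; here it is 54% on the mean: this step lies at that median. Of these steps the half with a reaction energy of -7.7 kcal/mol or under has its saddle points at a median of 54%, the other half at 54%: within a point of each other: in this class the two halves do not part; this step is of the less downhill half. Beside two other classes computed alike, from the most downhill on, each with its median reaction energy and the median of how far the bonds have come at its saddle points: 205 steps of the kind a Curtius rearrangement: -47.6 kcal/mol, 34%; this step's own class, 56 steps: -7.7 kcal/mol, 54%; 209 steps of the kind a [1,5]-sigmatropic shift of a silyl group around a cyclopentadiene ring: +1.8 kcal/mol, 51%. Within 2 points of the median of this step's class: there lie eight of ten or more of its steps, and so much a next step of the class has to allow for. At the more reliable ωB97M-V/def2-TZVP the median reaction energy for the Curtius rearrangement would be about -56 kcal/mol in place of -47.6 kcal/mol.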